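Two bonds have to break in `COC(=O)[C@:9]12[C@@](C)(C=O)C[C@H:1]([CH:5]=[CH:8]1)[O:2][C:7]2=O>>COC(=O)[C:9]1=[CH:8][CH:5]=[CH:1]C[C@]1(C)C=O.O=[C:7]=[O:2]`: C9-C7 and C1-O2. No new link between separate fragments has to be made.

The step drawn here, read from left to right, is a retro-Diels-Alder loss of carbon dioxide from the bicyclic adduct of a 2-pyrone and an alkene.

The reactant `COC(=O)[C@@:9]12[CH:8]=[CH:5][C@@H:1](C[C@]1(C)C=O)[O:2][C:7]2=O` is a bridged bicycle with C9 and C1 as bridgeheads, joined by three two-atom bridges. One bridge is the alkene, a double bond between C8 and C5, with one hydrogen on each of these carbons; C8 is attached to C9 and C5 to C1. The second bridge is the lactone: C7 sits on C9 and carries a carbonyl oxygen, and O2 links C7 to C1. The third bridge is saturated, a quaternary carbon with a methyl and a formyl group on the C9 side and a methylene on the C1 side. C9 has no hydrogen and bears the methyl ester group, while C1 bears one hydrogen.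

C7 departs with O2 and its carbonyl oxygen as carbon dioxide, `O=[C:7]=[O:2]`, and O2-C7 rises to a double bond. The other product, `COC(=O)[C:9]1=[CH:8][CH:5]=[CH:1]C[C@]1(C)C=O`, is a monocyclic six-membered carbocycle with a new diene: C9-C8 rises to a double bond, C5-C1 rises to a double bond, and C8-C5 drops to a single bond. C9 is now an alkene carbon bearing the ester group, and C1 is an alkene carbon bearing one hydrogen and the methylene.

Barriers from the reactant at its lowest located minimum, in electronic energy, in the gas phase, on geometries optimised at B3LYP-D3(BJ)/def2-SVP.

The barrier of this step: 28.6 kcal/mol at B3LYP-D3(BJ)/def2-SVP; 26.6 kcal/mol at B3LYP-D3(BJ)/def2-TZVP; the move, -2.0 kcal/mol.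

In its class, 244 steps computed alike, the same change comes to -2.4 kcal/mol in the median and to between -3.0 kcal/mol and -1.9 kcal/mol in eight of ten: this step lies inside that span.

Add the class's median to a barrier at B3LYP-D3(BJ)/def2-SVP: in eight of ten or more of these steps the sum lay within 0.6 kcal/mol of the barrier at B3LYP-D3(BJ)/def2-TZVP; on a next step of the class allow for as much.

Left as it stands, this step's 28.6 kcal/mol at B3LYP-D3(BJ)/def2-SVP lies 2.0 kcal/mol from its barrier at B3LYP-D3(BJ)/def2-TZVP; adding the median gives 26.2 kcal/mol and leaves 0.4 kcal/mol: within the allowance.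

The 244 steps counted include this step. On the same geometries the more reliable ωB97M-V/def2-TZVP gives this step a barrier of 35.4 kcal/mol.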